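In `FC(F)[C:5]#[N+:1][S-:7].C[C:3](C)=[CH:2]c1ncco1>>C[C:3]1(C)[C:5](C(F)F)=[N:1][S:7][C@@H:2]1c1ncco1` two bonds have to be made, C5-C3 and S7-C2, and no bond has to be broken. As drawn, from left to right, this step is a 1,3-dipolar cycloaddition of a nitrile sulfide to an alkene.

What is the first molecule? The nitrile sulfide `FC(F)[C:5]#[N+:1][S-:7]` is a chain of three atoms, C5, N1 and S7. C5 is joined to N1 by a triple bond, N1 carries the formal positive charge, and S7, at the end of the chain, carries the formal negative charge. Outside the chain, C5 bears a difluoromethyl group.

What is its partner? The alkene `C[C:3](C)=[CH:2]c1ncco1` has its double bond between C3 and C2. C3 bears two methyl groups. C2 bears one hydrogen and an oxazole ring, a five-membered ring attached through the carbon that stands between its nitrogen and its oxygen.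

Which atom meets which? The labels pair the ends of the chain with the ends of the double bond: C5 meets C3, and S7 meets C2. The carbon end of the nitrile sulfide therefore meets the alkene carbon with the two methyl groups, and the sulfur end meets the alkene carbon with the oxazole ring.

What becomes of the multiple bonds? C5-N1 drops to a double bond. C3-C2 drops to a single bond.

What is new in the product? `C[C:3]1(C)[C:5](C(F)F)=[N:1][S:7][C@@H:2]1c1ncco1` holds a five-membered ring of C3, C5, N1, S7 and C2, with no formal charges. C3 keeps its two methyl groups and now bears C5 as well. C5 keeps the difluoromethyl group, and C2, a stereocentre as drawn, bears S7, the hydrogen and the oxazole ring.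

Geometries from B3LYP-D3(BJ)/def2-SVP; on them electronic energies in the gas phase, barriers from the separated molecules. This step's barrier reads 12.5 kcal/mol at B3LYP/def2-SVP and 2.0 kcal/mol at B3LYP-D3(BJ)/def2-SVP, a move by -10.5 kcal/mol. Among the 453 steps of its class computed alike the median move is -9.6 kcal/mol; between -11.5 kcal/mol and -7.5 kcal/mol lie eight of ten: this step lies inside that span. For a next step of this class computed alike: add the class's median to the barrier at B3LYP/def2-SVP and allow for 2.1 kcal/mol: so near the sum came to the barrier at B3LYP-D3(BJ)/def2-SVP in eight of ten or more of these steps. Tried on this step: 2.9 kcal/mol expected, 2.0 kcal/mol found at B3LYP-D3(BJ)/def2-SVP: off by 0.9 kcal/mol, inside the allowance.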